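A: In `c1ccc(C[N:1]2[C@H](C(=O)O)C[C@@H]2C(=O)O)cc1.c1cc(ccc1F)[CH2:6][Br:5]>>O=C(O)[C@H]1C[C@@H](C(=O)O)[N@+:1]1(Cc1ccccc1)[CH2:6]c1ccc(F)cc1.[Br-:5]` two bonds change: N1-C6 forms and C6-Br5 breaks. In kind, the step is a halide displacement at carbon by a tertiary amine.

B: What stands around the reacting atoms?

A: The substrate holds a four-membered ring. N1 is a member of that ring and bears a benzyl group, and each ring carbon bonded to N1 bears a carboxylic acid group. C6 is a methylene carbon between Br5 and a benzene ring with fluorine para to it.

B: And in the product?

A: N1 carries four carbon substituents and a formal positive charge, and Br5 is bromide.

B: How far apart are N1 and C6 in the transition structure, and how stretched is C6-Br5 there?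

A: The reactant side has a C6-Br5 separation of 1.96 Å at the path's start, and the computed saddle point shows lengths of 1.94 Å for N1-C6 and 2.66 Å for C6-Br5 at the transition state. The product side has N1-C6 at 1.53 Å at the product end of the path.

B: What do the bond orders say of those two bonds at the transition state?

A: For this question, GFN2-xTB supplied charges and Wiberg bond orders. The calculation gives an N1-C6 bond order of 0.39 at the transition state and a C6-Br5 bond order of 0.40.

B: Which partner gives electrons?

A: In the calculation, the substrate has given up charge at the transition state, and the fluorobenzyl bromide has taken up charge at the transition state.

B: How high is the barrier?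

A: Now the energy: barriers count from the partners' complex, as gas-phase free energy (298 K and 1 atm, low modes after Grimme), except where stated. The origin of the energies and geometries is a neural network potential named OrbMol v2. The calculation gives the step a barrier that comes to 31.9 kcal/mol. The path started from a single starting conformer. The potential was built to copy ωB97M-V in def2-TZVPD.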